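In the reaction as drawn, `Cc1ccc([C:2](=[O:6])/[CH:5]=[CH:8]\[O:4][SiH3:1])cc1>>Cc1ccc(/[C:2]([O:6][SiH3:1])=[CH:5]/[CH:8]=[O:4])cc1`, the silyl group on Si1 bears three hydrogens and sits on O4. O4 is bonded to C8, C8 is double-bonded to C5, and C5 is joined to C2, which carries the carbonyl oxygen O6 and an aryl ring with a methyl group. As drawn, from left to right, this step is a 1,5-shift of a silyl group between the two oxygens of a silyl enol ether of a 1,3-dicarbonyl compound. O6-Si1 forms and O4-Si1 breaks. C2-C5 rises to a double bond, C8-O4 rises to a double bond, O6-C2 drops to a single bond and C5-C8 drops to a single bond.

From these structures the forecaster pictured a cyclic transition state with the silicon bound partly to both oxygens. It reasoned that the unsubstituted silyl group would add little cost to this bridged arrangement. The forecaster argued that O6 should be a good acceptor for the silicon. A delocalised pi system and two partial oxygen-silicon bonds were expected to stabilise that transition state. The forecaster reasoned that trading the aryl ketone for an aldehyde would be unfavourable, since aldehyde carbonyls should be less stabilised and the aryl ring would lose its direct conjugation with the carbonyl. Against that, the trisubstituted double bond of the product, with its aryl and silyloxy groups, should make a better stabilised enol ether. The forecaster concluded that the lost ketone would slightly outweigh this and leave the product uphill.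

What follows is electronic energy at ωB97M-V/def2-TZVP on geometries from B3LYP-D3(BJ)/def2-SVP in the gas phase wherever nothing else is named, with each barrier counted from the reactant at its lowest located minimum. This step faces a barrier in electronic energy above the reactant at its lowest located minimum at ωB97M-V/def2-TZVP//B3LYP-D3(BJ)/def2-SVP in the gas phase that comes to 5.5 kcal/mol. The blind forecast of 17.0 kcal/mol for the barrier in electronic energy above the reactant at its lowest located minimum at ωB97M-V/def2-TZVP//B3LYP-D3(BJ)/def2-SVP in the gas phase was 11.5 kcal/mol too high.

The count may also begin at the path's own end, and there the calculation gives a barrier in electronic energy above the minimum at the reactant end of the path at ωB97M-V/def2-TZVP//B3LYP-D3(BJ)/def2-SVP in the gas phase that comes to 5.5 kcal/mol.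

The level of theory is the next thing to vary, and the barrier in electronic energy above the reactant at its lowest located minimum in the gas phase, always with the saddle point and the minima on both sides as optimised at B3LYP-D3(BJ)/def2-SVP, comes to 5.2 kcal/mol at B3LYP-D3(BJ)/def2-SVP, 4.0 kcal/mol at PBE0-D3(BJ)/def2-SVP, 5.8 kcal/mol at ωB97X-D/def2-SVP, 6.0 kcal/mol at ωB97X-D/def2-TZVP and 5.5 kcal/mol at ωB97M-V/def2-TZVP. Taken one at a time, in electronic energy in the gas phase, the change from B3LYP-D3(BJ)/def2-SVP to PBE0-D3(BJ)/def2-SVP//B3LYP-D3(BJ)/def2-SVP lowers the barrier, counted from the reactant at its lowest located minimum, by 1.2 kcal/mol. Of the two remaining shifts, in electronic energy in the gas phase, the change from B3LYP-D3(BJ)/def2-SVP to ωB97X-D/def2-SVP//B3LYP-D3(BJ)/def2-SVP moves the barrier, counted from the reactant at its lowest located minimum, by 0.6 kcal/mol, which counts as about the same, and in electronic energy in the gas phase, the change from B3LYP-D3(BJ)/def2-SVP to ωB97X-D/def2-TZVP//B3LYP-D3(BJ)/def2-SVP moves the barrier, counted from the reactant at its lowest located minimum, by 0.8 kcal/mol, which counts as about the same.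

The step ends with a reaction energy in electronic energy between the minima at the two ends of the path at ωB97M-V/def2-TZVP//B3LYP-D3(BJ)/def2-SVP in the gas phase that comes to 1.3 kcal/mol. The geometry's own level has a reaction energy in electronic energy between the minima at the two ends of the path at B3LYP-D3(BJ)/def2-SVP in the gas phase that comes to 0.9 kcal/mol. The separate molecules show a reaction energy in electronic energy between the separate, relaxed molecules of the two sides at ωB97M-V/def2-TZVP//B3LYP-D3(BJ)/def2-SVP in the gas phase that comes to 1.4 kcal/mol. The blind forecast of 3.0 kcal/mol for the reaction energy in electronic energy between the separate, relaxed molecules of the two sides at ωB97M-V/def2-TZVP//B3LYP-D3(BJ)/def2-SVP in the gas phase was 1.6 kcal/mol too high, which counts as a hit.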